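I start with the drawing: `COC(=O)CS(=O)(=O)[N:7]=[S@:4](C)[CH2:6][C:5](C)=[CH2:3]`. S4 carries a methyl group and a double bond to N7. N7 carries a sulfonyl group. Behind that sulfonyl group stand a methylene and a methyl ester. S4 also carries C6, a methylene. C6 is joined to C5. C5 carries a methyl group and a double bond to the terminal methylene C3.

Now the step as drawn: `COC(=O)CS(=O)(=O)[N:7]=[S@:4](C)[CH2:6][C:5](C)=[CH2:3]>>COC(=O)CS(=O)(=O)[N:7]([CH2:3][C:5](C)=[CH2:6])[S:4]C`.

The step drawn here, read from left to right, is a [2,3] rearrangement of an allyl sulfilimine to an N-allyl sulfenamide.

I read off the changes. C3-N7 forms. C6-S4 breaks. C3-C5 and S4-N7 drop to single bonds, and C5-C6 rises to a double bond. C3 is the end that N7 must reach. C6 is the carbon that S4 must let go.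

What would one expect from the structures alone? The forecaster reasoned that the shift would be concerted and pericyclic, so the path should run in one stage. The forecaster thought that C6-S4 would be long and weak. It reasoned that cleavage of C6-S4 should therefore lead. The forecaster argued that a polarized sulfur-nitrogen bond would give way to a normal single bond. That exchange should supply a strong driving force. The forecaster reasoned that a strongly exergonic step should have an early transition state. The forecaster guessed a figure for the barrier as well.

Now for numbers. I need the convention in place. The level is B3LYP-D3(BJ)/def2-SVP in the gas phase, the energies are given in electronic energy and a barrier is counted from the minimum at the reactant end of the path, unless something else is named. The bond orders are of Wiberg's kind, in the IAO basis.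

Let me check where C3-N7 and C6-S4 stand. At 1% of the stretch of the path in which the bonds change, the electronic energy at B3LYP-D3(BJ)/def2-SVP in the gas phase is 3.2 kcal/mol above the minimum at the reactant end of the path, with C3-N7 at 2.85 Å (bond order 0.03), C6-S4 at 1.94 Å (0.77).

Where does the transition state lie? The transition state is reached at 46% of the stretch of the path in which the bonds change.

How far have the two bonds come there? The blind forecast that the transition state would be early holds: early or late is judged here by the bond orders: on average the two forming and breaking bonds have come 37% of their way at the transition state (early under 40%, late over 60%), which makes it early; the place on the way, in per cent of the stretch, is a second measure.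

Do C6-S4 and C3-N7 change together, or one after the other? C6-S4 has made half of its change by 45% of the stretch of the path in which the bonds change, and C3-N7 has made half of its change by 68% of that stretch. At the transition state, C6-S4 is further along than C3-N7. The blind forecast that C6-S4 would change before C3-N7 along the path holds: along the path C6-S4 changes before C3-N7. On the shape of the path, the forecast that the path would run in one stage holds: the path runs in one stage.

How high is the climb? The calculation reaches a barrier that comes to 20.4 kcal/mol above the minimum at the reactant end of the path, in electronic energy at ωB97M-V/def2-TZVP//B3LYP-D3(BJ)/def2-SVP in the gas phase. Beside it stands a barrier that comes to 8.8 kcal/mol above the minimum at the reactant end of the path, in electronic energy at B3LYP-D3(BJ)/def2-SVP in the gas phase. The blind forecast of 18.0 kcal/mol for the barrier in electronic energy above the minimum at the reactant end of the path at B3LYP-D3(BJ)/def2-SVP in the gas phase lies 9.2 kcal/mol over the calculated value.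

Now I watch N7 and S4 again, through C3-N7 and C6-S4. At 76% of the stretch of the path in which the bonds change, the electronic energy at B3LYP-D3(BJ)/def2-SVP in the gas phase is 2.5 kcal/mol above the minimum at the reactant end of the path, with C3-N7 at 1.92 Å (bond order 0.61), C6-S4 at 2.68 Å (0.13). At 76% of that stretch the path is not yet at its end: the energy there lies 28.0 kcal/mol above the minimum at the product end of the path. The step has a -25.5 kcal/mol reaction energy between the minima at the two ends of the path, in electronic energy at B3LYP-D3(BJ)/def2-SVP in the gas phase. Oxidised sulfur needs a larger basis than def2-SVP. With the geometries unchanged, a better level, ωB97M-V/def2-TZVP, gives this step a reaction energy of -14.8 kcal/mol.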